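Which bonds have to be made, and which broken, in `c1ccc([C:4]#[N+:2][CH2-:3])cc1.CC(=O)[C:5]#[CH:8]>>CC(=O)[C:5]1=[CH:8][C:4](c2ccccc2)=[N:2][CH2:3]1`? As drawn, from left to right, this step is a 1,3-dipolar cycloaddition of a nitrile ylide to an alkyne.

You make two bonds, C4-C8 and C3-C5. And what do you break? No pair of bonded atoms on the left comes apart on the right. Now look at the partners. The nitrile ylide is `[CH2-:3][N+:2]#[C:4]c1ccccc1`: C4 carries a phenyl group and has a triple bond to N2, N2 bears the formal plus charge, and N2 is joined to C3, a methylene end with the formal minus charge. The alkyne is `[CH:8]#[C:5]C(C)=O`: C5 carries an acetyl group, C8 carries one hydrogen, and C8-C5 is a triple bond. What do you get on the right? The product, `CC(=O)[C:5]1=[CH:8][C:4](c2ccccc2)=[N:2][CH2:3]1`, is a five-membered ring with no formal charges, closed through C5, C8, C4, N2 and C3. Where do the multiple bonds stand in that ring? C8-C5 is a double bond there, and N2 has a double bond to C4. C3 is a ring methylene between N2 and C5.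

Both levels are run on one set of geometries, from B3LYP-D3(BJ)/def2-SVP; reaction energies are differences between the separate, relaxed molecules of the two sides; electronic energies in the gas phase are used throughout. This step's reaction energy is -98.9 kcal/mol at B3LYP-D3(BJ)/def2-SVP and -101.1 kcal/mol at ωB97M-V/def2-TZVP; the shift is -2.2 kcal/mol. For this class (296 counted steps), the median shift is -2.9 kcal/mol, with eight of ten between -4.5 kcal/mol and -2.2 kcal/mol; this step is among those counted and lies at the upper end of that span. As to a further step of the class, take 2.9 kcal/mol off its reaction energy at B3LYP-D3(BJ)/def2-SVP to estimate the one at ωB97M-V/def2-TZVP, with a margin of 1.6 kcal/mol, as far as that span reaches from the median; such a margin covers the move from one level to the other and says nothing of the error left at the second. This step by the rule: -98.9 kcal/mol less 2.9 kcal/mol comes to -101.8 kcal/mol; the value computed at ωB97M-V/def2-TZVP is -101.1 kcal/mol; the difference, 0.7 kcal/mol, is inside the margin.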